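`CSc1ccc([N:8]=[N+:9]=[N-:2])cc1.N#C[C:1](C#N)=[CH2:3]>>CSc1ccc([N:8]2[N:9]=[N:2][C:1](C#N)(C#N)[CH2:3]2)cc1`

`C[Si](C)(C)[N:8]=[N+:9]=[N-:2].N#C[C:1](C#N)=[CH2:3]>>C[Si](C)(C)[N:8]1[N:9]=[N:2][C:1](C#N)(C#N)[CH2:3]1`

The two reactions shown share their class: either one, taken from left to right as drawn, is a 1,3-dipolar cycloaddition of an azide to an alkene.

The single change between the two structures is the group on N8: a 4-(methylthio)phenyl group in the 4-(methylthio)phenyl member, a trimethylsilyl group in the trimethylsilyl member. On the left-hand side of each reaction stand two separate molecules. One is the azide, a chain of the three nitrogen atoms N8, N9 and N2, drawn with two double bonds, a formal positive charge on N9 and a formal negative charge on N2. The other is the alkene, whose C1 carries two cyano groups and whose C3 is a methylene end, with a double bond between these two carbons. On the right-hand side stands one molecule, built on a five-membered ring of N8, N9, N2, C1 and C3. Two bonds are new in both reactions: N8-C3 forms, joining the substituted nitrogen to the methylene end, and N2-C1 forms, joining the opposite end of the azide to the carbon bearing the cyano groups. C3-C1 drops to a single bond. In the ring, N8 is singly bonded to N9, N9 is double-bonded to N2, and the formal charges of the azide are gone. The varied group stands on N8 on both sides, and N8 is an atom whose bonds change. In the 4-(methylthio)phenyl member a ring carbon of the phenyl group is bonded to N8, with the methylthio group at the para position of that ring, away from the atoms whose bonds change. In the trimethylsilyl member the silicon atom, bearing three methyl groups, is bonded directly to N8.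

Both reaction energies are defined alike: the difference between the separate, relaxed molecules of the two sides, with the left-hand side subtracted; two reaction energies within 1.0 kcal/mol of each other are too close to call; otherwise the more negative one is named as the lower; neither the level nor the medium changes: each number is a reaction energy at B3LYP-D3(BJ)/def2-SVP in the gas phase; neither kind of energy has structures of its own: structures and harmonic frequencies are those of B3LYP-D3(BJ)/def2-SVP; zero-point correction means adding, for each molecule, the energy that its harmonic vibrations keep at absolute zero.

In electronic energy the 4-(methylthio)phenyl member shows a reaction energy of -16.8 kcal/mol, the trimethylsilyl member one of -12.3 kcal/mol: the 4-(methylthio)phenyl member is lower in reaction energy by 4.5 kcal/mol.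

The 4-(methylthio)phenyl member's reaction energy in the zero-point-corrected energy amounts to -13.7 kcal/mol, the trimethylsilyl member's to -9.5 kcal/mol: the 4-(methylthio)phenyl member is lower in reaction energy by 4.2 kcal/mol.

On paper, the trimethylsilyl member's reaction forwards and the 4-(methylthio)phenyl member's backwards add up to an exchange, whose energy is the trimethylsilyl member's reaction energy less the 4-(methylthio)phenyl member's.

The shifts from electronic energy to the zero-point-corrected energy are +3.1 kcal/mol (the 4-(methylthio)phenyl member) and +2.8 kcal/mol (the trimethylsilyl member); that takes the difference from +4.5 kcal/mol to +4.2 kcal/mol: a change of 0.3 kcal/mol.

From 505 reactions of this class 490 pairs were formed and counted: 0.2 kcal/mol is the median size of a difference's change, 4.1 kcal/mol that of a reaction energy's shift; in eight pairs out of ten the change is 0.4 kcal/mol or less; a lower member is named in electronic energy in 350 pairs; in the zero-point-corrected energy that member stays lower in 336, gives way in none, and the call is too close in 14; this pair was itself counted.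

Looking ahead to the next pair of this class, the difference in electronic energy is kept as the estimate in the zero-point-corrected energy, with 0.4 kcal/mol either way covering eight cases out of ten; in 336 of the 350 ranked pairs the lower member stays the same; the 0.2 kcal/mol of a difference compares with 4.1 kcal/mol for a reaction energy on its own: at least double; the accuracy of the harmonic treatment is not what these counts test.

Carried over unchanged, this pair's difference would be off by 0.3 kcal/mol, within the 0.4 kcal/mol allowed; the 4-(methylthio)phenyl member stays the lower member, in electronic energy and in the zero-point-corrected energy.

How often such an estimate holds was counted on some computed cases of the class; for further cases it may hold less often.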